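Groups on the metal open the reading of this step, in which an iridium hydride complex meets an acetyl quinolone ester: `COC(=O)c1cc(=O)c2cc([C:4](C)=[O:1])ccc2[nH]1.[IrH+:6]<-1<-2<-3<-45(<-[c]6(C)[c]1([c]2([c-]4(C)[c]63C)C)C)<-[NH:7](C)CC[O:5]5>>COC(=O)c1cc(=O)c2cc([C@@H:4](C)[OH:1])ccc2[nH]1.[Ir+:6]1<-2<-3<-4<-5(<-[c-]6(C)[c]2([c]3(C)[c]5([c]64C)C)C)[O:5]CC[N:7]1C`

In the starting complex Ir6 carries pentamethylcyclopentadienyl and an amino alkoxide. H6 also sits on Ir6, H7 sits on N7, and an ethylene bridge links N7 to O5. The source of both energies and geometries is the neural network potential OrbMol v2. Arrows in the drawing mark atoms through which ligands lend electrons to the metal, and arrows from neighbouring carbons stand for one side-on hold. The charges drawn on the metal and on its ring cancel, and the complex is neutral. The two molecules lie together as a single complex at the start and at the end. In kind, the step is a transfer of two hydrogens, one from iridium and one from nitrogen, to a carbonyl group. In the drawing C4-H6 and O1-H7 form while Ir6-H6 and N7-H7 break. The acetyl group holds C4 between a methyl group and the quinolone ring, with O1 on C4.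

The forecaster saw the structures, the type of step, the method and a remark on the start, and no number. The forecaster took the methylated ring for a strong electron donor that made H6 properly hydridic, and took H7 on N7 for acidic enough to pair with it in one concerted outer-sphere transfer. It pictured O1 held off the metal, accepting a hydrogen bond from H7, while H6 crossed to C4 through a ring of atoms and the proton lagged a little behind the hydride. Reduction was judged to cost the ketone its conjugation with the aryl ring, a cost partly repaid by the electrophilic C4 of the electron-poor quinolone and its ester, with only mild crowding from the ring methyls. With a hydrogen-bonded start and modest charge separation at the saddle, the barrier seemed moderate. For the product, it weighed pi donation from N7 and O5 and a fresh hydrogen bond from the alcohol against the loss of the strong iridium-hydride bond, and judged the step moderately uphill. It reasoned that an uphill step pointed to a somewhat late saddle, with Ir6-H6 only moderately stretched and C4-H6 still long.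

The calculation then gives the geometry of the saddle point. At the transition state the hydride lies nearer to carbon than to the metal but still bridges both, and the proton is on the move. At the outset Ir6-H6 is 1.60 Å, at the top 1.94 Å, and for Ir6-H6 at the transition state the forecast stood at 1.73 Å, 0.21 Å too short. At the top C4-H6 is 1.20 Å, at the finish 1.10 Å, and for C4-H6 in the transition state the forecast stood at 1.55 Å, 0.35 Å too long. At the outset N7-H7 is 1.02 Å, at the top 1.15 Å. At the finish O1-H7 comes to 0.98 Å. No length is given for O1-H7 in the transition structure, where the method is less sure. At the top the angle Ir6-H6-C4 comes to 154°, and at the top the angle N7-H7-O1 comes to 171°. O1-C4 reads 1.33 Å at the top, against 1.22 Å at the outset and 1.42 Å at the finish. At the outset Ir6-N7 is 2.15 Å, at the top 2.10 Å, at the finish 1.97 Å. Ir6-O5 goes from 2.08 Å at the outset to 2.00 Å at the top and to 1.97 Å at the finish.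

Energies come next. OrbMol v2 was fitted to ωB97M-V/def2-TZVPD; a small network trained at that level on like steps corrected its electronic energies. Electronic energies hold no zero-point energy, while a hydrogen moves in this step. The measure is gas-phase electronic energy, from the starting minimum. The step carries a 16.2 kcal/mol barrier. The barrier counts from a single arrangement and conformer of the partners, and a lower one is not ruled out. For the barrier the guess was 10.0 kcal/mol, 6.2 kcal/mol too low. The second minimum sits 1.7 kcal/mol below the first, and the guess for end minus start, 5.0 kcal/mol, was 6.7 kcal/mol too high. Those energies leave 17.9 kcal/mol for the reverse step. The earlier and later steps of the cycle were not calculated.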